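`CC(C)(C)[C:2]#[N+:3][CH2-:6].CO[C:5]#[CH:4]`

The bonds to make are C2-C5 and C6-C4, in `CC(C)(C)[C:2]#[N+:3][CH2-:6].CO[C:5]#[CH:4]>>CO[C:5]1=[CH:4][CH2:6][N:3]=[C:2]1C(C)(C)C`. As drawn, from left to right, this step is a 1,3-dipolar cycloaddition of a nitrile ylide to an alkyne. On the left, C2 carries the tert-butyl group and is drawn triple-bonded to N3, which bears the formal plus charge, while C6 is a methylene end with the formal minus charge. In the partner, C5 carries the methoxy group, C4 carries the lone hydrogen, and C5-C4 is drawn as a triple bond. On the right, C5-C4 is drawn as a double bond, and so is C2-N3. The product holds a five-membered ring with the methoxy and tert-butyl groups on neighbouring ring carbons.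

A chemist planning this reaction wants one number for the climb. How high is the top? Which figure do you quote once zero-point energy, enthalpy and free energy come in? How far does the method move it, and how far the solvent?

Before any figure, a word on the bookkeeping: unless the sentence names something else, read every energy as electronic energy at ωB97M-V/def2-TZVP on geometries from B3LYP-D3(BJ)/def2-SVP in the gas phase and every barrier as measured from the separated molecules. On that footing the calculation finds a barrier of 5.5 kcal/mol above the separated molecules, in electronic energy at ωB97M-V/def2-TZVP//B3LYP-D3(BJ)/def2-SVP in the gas phase.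

The first correction is zero-point energy, which brings a barrier of 6.2 kcal/mol above the separated molecules, in electronic energy with zero-point energy at ωB97M-V/def2-TZVP//B3LYP-D3(BJ)/def2-SVP in the gas phase. Enthalpy is the next stop, with a barrier of 5.9 kcal/mol above the separated molecules, in enthalpy at ωB97M-V/def2-TZVP//B3LYP-D3(BJ)/def2-SVP in the gas phase. Free energy comes next, and with harmonic modes the calculation arrives at a barrier of 19.1 kcal/mol above the separated molecules, in free energy (harmonic, 1 atm) at ωB97M-V/def2-TZVP//B3LYP-D3(BJ)/def2-SVP in the gas phase.

The treatment of low modes after Grimme gives each vibration an entropy between that of a harmonic oscillator and that of a free rotor, closer to the rotor the softer the vibration, while zero-point energy and enthalpy stay harmonic. With that treatment, the free energy calculation has a barrier of 19.2 kcal/mol above the separated molecules, in free energy (low modes after Grimme, 1 atm) at ωB97M-V/def2-TZVP//B3LYP-D3(BJ)/def2-SVP in the gas phase.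

The standard state is the last choice on the energy side. Harmonic modes then give a barrier of 17.2 kcal/mol above the separated molecules, in free energy (harmonic, 1 M) at ωB97M-V/def2-TZVP//B3LYP-D3(BJ)/def2-SVP in the gas phase. With the low modes after Grimme, the same change brings a barrier of 17.3 kcal/mol above the separated molecules, in free energy (low modes after Grimme, 1 M) at ωB97M-V/def2-TZVP//B3LYP-D3(BJ)/def2-SVP in the gas phase.

Now keep the structures and change only the method. With the saddle point and the minima on both sides kept as optimised at B3LYP-D3(BJ)/def2-SVP, the barrier in electronic energy above the separated molecules in the gas phase comes to 2.6 kcal/mol at B3LYP-D3(BJ)/def2-SVP, 7.3 kcal/mol at B3LYP/6-31G(d), 3.8 kcal/mol at PBE0-D3(BJ)/def2-TZVP, 7.2 kcal/mol at ωB97X-D/def2-TZVP and 5.5 kcal/mol at ωB97M-V/def2-TZVP. Each method can also be set against the one behind the geometries. First, in electronic energy in the gas phase, the change from B3LYP-D3(BJ)/def2-SVP to B3LYP/6-31G(d)//B3LYP-D3(BJ)/def2-SVP raises the barrier, counted from the separated molecules, by 4.7 kcal/mol. Next, in electronic energy in the gas phase, the change from B3LYP-D3(BJ)/def2-SVP to PBE0-D3(BJ)/def2-TZVP//B3LYP-D3(BJ)/def2-SVP raises the barrier, counted from the separated molecules, by 1.2 kcal/mol. Then, in electronic energy in the gas phase, the change from B3LYP-D3(BJ)/def2-SVP to ωB97X-D/def2-TZVP//B3LYP-D3(BJ)/def2-SVP raises the barrier, counted from the separated molecules, by 4.6 kcal/mol.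

Solvent comes last, and two continuum models are tried for each of two solvents. In the first case, the barrier, counted from the separated molecules, rises by 2.3 kcal/mol on the way from the gas phase into a conductor-like polarizable continuum model of acetonitrile, at B3LYP-D3(BJ)/def2-SVP, in electronic energy. With the second model, the barrier, counted from the separated molecules, rises by 2.1 kcal/mol on the way from the gas phase into the SMD (solvation model based on density) continuum model of acetonitrile, at B3LYP-D3(BJ)/def2-SVP, in electronic energy. Turning to the other solvent, the barrier, counted from the separated molecules, rises by 1.3 kcal/mol on the way from the gas phase into a conductor-like polarizable continuum model of toluene, at B3LYP-D3(BJ)/def2-SVP, in electronic energy. With the second model again, the barrier, counted from the separated molecules, rises by 1.4 kcal/mol on the way from the gas phase into the SMD (solvation model based on density) continuum model of toluene, at B3LYP-D3(BJ)/def2-SVP, in electronic energy.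

That leaves where the step leads, to the ring. The step has a reaction energy that comes to -96.8 kcal/mol between the minima at the two ends of the path, in electronic energy at B3LYP-D3(BJ)/def2-SVP in the gas phase. The same step has a reaction energy that comes to -102.0 kcal/mol between the minima at the two ends of the path, in electronic energy at ωB97M-V/def2-TZVP//B3LYP-D3(BJ)/def2-SVP in the gas phase.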